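How high is the barrier for this azide and this alkyne, when one saddle point seems to come with several numbers?

Start with the drawing: `COC(=O)[N:4]=[N+:2]=[N-:8].CC(C)[C:5]#[C:7]C>>COC(=O)[n:4]1[n:2][n:8][c:5](C(C)C)[c:7]1C`. N4 carries the ester group, N2 stands in the middle of the azide, and N8 is the bare end. On the alkyne, C5 carries an isopropyl group and C7 carries a methyl group. N4-C7 forms and N8-C5 forms, so a five-membered ring closes.

As drawn, from left to right, this step is a 1,3-dipolar cycloaddition of an azide to an alkyne.

What would one expect from the structures alone? The forecaster reasoned that the ester group would make the azide electron-poor. It expected a good electronic match with an alkyne whose filled orbital the two alkyl groups should raise. That match should bring the barrier somewhat below that of a simple alkyl azide. The forecaster thought that substituents on both alkyne carbons would cost something on approach. It judged that cost moderate since the slim N8 would meet the isopropyl-bearing C5.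

The forecaster expected a strongly negative reaction energy because two pi bonds would give way to two sigma bonds. The triazole ring should add its own stabilisation, and the azide should give up its high-energy cumulated form. It thought that conjugation of the ring nitrogen into the ester group would temper this slightly. Alkyl groups on adjacent ring carbons should cost a little as well.

Now for the convention behind the numbers: unless something else is named, an energy here is an electronic energy at ωB97M-V/def2-TZVP on geometries from B3LYP-D3(BJ)/def2-SVP in the gas phase and a barrier is counted from the separated molecules. The calculation gives this step a barrier of 20.6 kcal/mol at ωB97M-V/def2-TZVP//B3LYP-D3(BJ)/def2-SVP in the gas phase, in electronic energy, above the separated molecules. On the height of this climb, the blind forecast of 24.0 kcal/mol for the barrier in electronic energy above the separated molecules at ωB97M-V/def2-TZVP//B3LYP-D3(BJ)/def2-SVP in the gas phase came out 3.4 kcal/mol too high.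

Next comes the starting point of the count. Two partners can be counted from the separated molecules or from the complex that they form. Starting from that complex, the same saddle point has a barrier of 25.8 kcal/mol at ωB97M-V/def2-TZVP//B3LYP-D3(BJ)/def2-SVP in the gas phase, in electronic energy, above the complex of the two partners. The distance between the two zeros can also be read on the method used for the geometries.

Counted from the complex of the two partners the barrier in electronic energy at B3LYP-D3(BJ)/def2-SVP in the gas phase is 8.3 kcal/mol higher than counted from the separated molecules. The depth of the complex is no sharp number here: in a double-zeta basis close partners borrow each other's basis functions, and that lowers both the complex and the transition state by a few kcal/mol against the separated molecules.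

Now hold the structures still and change only the method. One set of structures, the saddle point and the minima on both sides as optimised at B3LYP-D3(BJ)/def2-SVP, gives a barrier in electronic energy above the separated molecules in the gas phase of 13.7 kcal/mol at B3LYP-D3(BJ)/def2-SVP, 20.3 kcal/mol at ωB97X-D/6-311+G(d,p), 18.8 kcal/mol at ωB97X-D/def2-SVP and 20.6 kcal/mol at ωB97M-V/def2-TZVP. From B3LYP-D3(BJ)/def2-SVP to ωB97X-D/6-311+G(d,p)//B3LYP-D3(BJ)/def2-SVP the barrier, counted from the separated molecules, rises by 6.6 kcal/mol; both barriers are in electronic energy in the gas phase. With the other basis set, from B3LYP-D3(BJ)/def2-SVP to ωB97X-D/def2-SVP//B3LYP-D3(BJ)/def2-SVP the barrier, counted from the separated molecules, rises by 5.1 kcal/mol; both barriers are in electronic energy in the gas phase.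

That leaves where the step leads. The path has a -60.2 kcal/mol reaction energy at ωB97M-V/def2-TZVP//B3LYP-D3(BJ)/def2-SVP in the gas phase, in electronic energy, between the minima at the two ends of the path. Its two ends also have a -57.8 kcal/mol reaction energy at B3LYP-D3(BJ)/def2-SVP in the gas phase, in electronic energy, between the minima at the two ends of the path. The two sides have a -66.5 kcal/mol reaction energy at ωB97M-V/def2-TZVP//B3LYP-D3(BJ)/def2-SVP in the gas phase, in electronic energy, between the separate, relaxed molecules of the two sides. The blind forecast of -58.0 kcal/mol for the reaction energy in electronic energy between the separate, relaxed molecules of the two sides at ωB97M-V/def2-TZVP//B3LYP-D3(BJ)/def2-SVP in the gas phase came out 8.5 kcal/mol too high.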